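`C[C:6](C)=[CH2:3].C[C:10](=[O:1])[O:9][OH:8]>>C[C:6]1(C)[CH2:3][O:8]1.C[C:10]([OH:1])=[O:9]`

`C[C:6]([N+](=O)[O-])=[CH2:3].C[C:10](=[O:1])[O:9][OH:8]>>C[C@:6]1([N+](=O)[O-])[CH2:3][O:8]1.C[C:10]([OH:1])=[O:9]`

Read from left to right, both reactions drawn here are of one class: each is an epoxidation of an alkene by a peracid (the Prilezhaev reaction).

Same in both members: the peracid is peracetic acid, `C[C:10](=[O:1])[O:9][OH:8]`, with C10 double-bonded to O1 and single-bonded to O9, and a peroxide link O8-O9 with H8 on O8. The alkene part is shared as well: a terminal methylene carbon, C3, double-bonded to C6, and one methyl group on C6.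

The bond changes are also shared. C3-O8 and C6-O8 form, which puts O8 on both alkene carbons. O8-O9 and O8-H8 break. H8-O1 forms, placing H8 on the former carbonyl oxygen. C3-C6 drops to a single bond, C10-O1 drops to a single bond, and O9-C10 rises to a double bond.

The one change is the other group on C6. In the methyl member, `[CH2:3]=[C:6](C)C`, it is a second methyl group. In the nitro member, `[CH2:3]=[C:6](C)[N+](=O)[O-]`, it is a nitro group, attached through its nitrogen. Either way the group sits directly on C6, an atom that forms a new bond.

Both members give acetic acid, `CC(=O)O`. The epoxide is `CC1(C)CO1` in the methyl member and `C[C@]1([N+](=O)[O-])CO1` in the nitro member. Each epoxide ring has three atoms.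

Either member's barrier starts from the separated molecules; both levels use one set of geometries, optimised at B3LYP-D3(BJ)/def2-SVP; the numbers compared are electronic energies in the gas phase; no lower barrier is named where the two lie within 1.0 kcal/mol.

The methyl member's barrier stands at 10.9 kcal/mol and the nitro member's at 16.8 kcal/mol at B3LYP-D3(BJ)/def2-SVP; the methyl member's is the lower by 5.9 kcal/mol.

At ωB97M-V/def2-TZVP, the methyl member has a barrier of 21.7 kcal/mol and the nitro member one of 30.6 kcal/mol; the gap is 8.9 kcal/mol, and the lower barrier is the methyl member's.

With the change of level the methyl member's barrier moves by +10.8 kcal/mol and the nitro member's by +13.8 kcal/mol; the gap, the nitro member's barrier less the methyl member's, goes from +5.9 kcal/mol to +8.9 kcal/mol: a move of 3.0 kcal/mol.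

Across 474 counted pairs of 397 reactions in this class, a gap moves by 0.7 kcal/mol in the median where a barrier moves by 11.5 kcal/mol (sizes alone), and by 1.3 kcal/mol or less in eight pairs of ten; of the 354 pairs whose gap is called at B3LYP-D3(BJ)/def2-SVP, the order at ωB97M-V/def2-TZVP is the same in 334, the reverse in 2 and too close to call in 18; this pair is among those counted.

If a further pair of this class is in question, carry the gap over from B3LYP-D3(BJ)/def2-SVP to ωB97M-V/def2-TZVP unchanged and allow 1.3 kcal/mol, which covers eight cases of ten; a single barrier is another matter: its median move, 11.5 kcal/mol, is at least twice the gap's, 0.7 kcal/mol; how true either level is lies outside these numbers.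

For this pair the gap's move is 3.0 kcal/mol: beyond the 1.3 kcal/mol that covers eight cases of ten; the pair's order holds: the methyl member has the lower barrier at B3LYP-D3(BJ)/def2-SVP and at ωB97M-V/def2-TZVP.

How often such an estimate holds was counted on some computed cases of the class; for further cases it may hold less often.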